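`C/[N:2]=[C:6](\O)[O:3][CH2:8]O`

Let me work this one through. The bonds change in a ring of four atoms: N2, C6, O3 and C8. I read the reactant, `C/[N:2]=[C:6](\O)[O:3][CH2:8]O`. C6 is the centre of it. It holds a double bond to N2, a hydroxyl group, and a single bond to O3. O3 carries the methylene carbon C8, and C8 has a hydroxyl group of its own. N2 bears a methyl group.

Now the product, `C[N:2]([C:6](O)=[O:3])[CH2:8]O`. Here C8 sits on N2. I set the two pictures side by side and list the changes. C8-O3 breaks. C8-N2 forms. C6-O3 rises to a double bond. C6-N2 drops to a single bond. So the hydroxymethyl group changes its partner across C6, from oxygen to nitrogen, and the double bond at C6 changes sides in the opposite sense. One molecule on each side. Nothing is lost.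

What do I want to know about the saddle point? How firmly does C8 hold on to either neighbour there? Which of the two bonds at C8 has changed by the greater share? And what do the two bonds at C6 look like?

I take the geometry to begin with. The calculation gives lengths of 2.42 Å for C8-N2 and 2.17 Å for C8-O3 at the transition state. For the bonding I need a definition: by bond order is meant the Wiberg bond order in the IAO basis, by charge the IAO charge, at B3LYP-D3(BJ)/def2-SVP on the data set's geometries. With that, the calculation gives a C8-O3 bond order of 0.28 at the transition state and a C8-N2 bond order of 0.23. On how much each has changed: C8-O3 has made 69% of its change in bond order, and C8-N2 has made 23% of its change in bond order. In the calculation, C8-O3 is further along than C8-N2 at the transition state. For the pair as a whole, on average the two forming and breaking bonds stand at 46% of their change in bond order at the transition state, and the saddle point is central.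

Next the two bonds at C6. The calculation gives a C6-O3 bond order of 1.31 at the transition state and a C6-N2 bond order of 1.53.

Where does the charge sit while C8 is held by neither atom properly? The calculation puts C8 with a charge of 0.15 e, between O3 with a charge of -0.58 e and N2 with a charge of -0.44 e.

Now the energies. A convention before any of them: unless something else is named, an energy here is an electronic energy at B3LYP-D3/TZVP in the gas phase, and a barrier is counted from the reactant as the data set optimised it on its own. The energies are the RGD1 data set's own, at B3LYP-D3/TZVP; the set assigned the saddle point to this reaction with a trained classifier and reports no path followed from it at a DFT level; bond orders and charges are ours, at B3LYP-D3(BJ)/def2-SVP on the data set's geometries. How high is the climb? The calculation gives a barrier of 44.7 kcal/mol in electronic energy at B3LYP-D3/TZVP in the gas phase (above the reactant as the data set optimised it on its own). How do the two sides compare? It gives a reaction energy of -21.2 kcal/mol in electronic energy at B3LYP-D3/TZVP in the gas phase (between the molecules of the two sides, each as the data set optimised it on its own). And the way back? For that the calculation gives a reverse barrier of 66.0 kcal/mol in electronic energy at B3LYP-D3/TZVP in the gas phase (above the product as the data set optimised it on its own).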